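The forecaster thought at once of the lactone bridge spanning the six-membered carbocycle.

The step in question is this one: `COC(=O)[C@@H]1[C@@H](OC)[C@@H:8]2[C:9](=O)[O:3][C@H:5]1[CH:2]=[CH:4]2>>O=[C:9]=[O:3].COC(=O)[C@@H]1[C@@H](OC)[CH:8]=[CH:4][CH:2]=[CH:5]1`

The step drawn here, read from left to right, is a retro-Diels-Alder loss of carbon dioxide from the bicyclic adduct of a 2-pyrone and an alkene.

What must change? Reading the two sides, C8-C9 breaks and C5-O3 breaks, so the two-atom bridge of C9 and O3 leaves the ring as carbon dioxide. O3-C9 rises to a double bond in that fragment. The carbocycle keeps its six atoms: C8-C4 rises to a double bond, C2-C5 rises to a double bond, and C4-C2 drops to a single bond. The carbon carrying the ester group is bonded to C5, and the carbon carrying the methoxy group is bonded to C8. These two carbons are bonded to each other.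

What should the two breaking bonds look like at the saddle point? The forecaster reasoned that C5-O3 should loosen readily because that bond is polar. It reasoned that stretching C5-O3 would let charge gather toward O3, with the forming carbonyl of the leaving fragment to stabilize it. The forecaster judged C8-C9 to be the stiffer bond. The forecaster expected C5-O3 to be the shorter of the two in absolute length, with C8-C9 stretched further in distance.

Where on the path should the saddle point lie? The forecaster argued that carbon dioxide would be an exceptionally stable fragment and that the ring would gain conjugation. The forecaster concluded that the transition state should stand near the middle of the path.

How high should the barrier be? The forecaster assumed that the ester group and the methoxy group would act as spectators. The forecaster concluded that the barrier should be that of an ordinary lactone extrusion.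

Now the saddle point itself. The optimised structure carries a single imaginary frequency of 474i cm-1, and the path runs in one stage. C8-C9 makes up 56% of the stretching of the two breaking bonds in the imaginary mode, and C5-O3 makes up 44% of the stretching of the two breaking bonds in the imaginary mode.

Take C8-C9 to begin with. The calculation starts from C8-C9 measuring 1.53 Å at the reactant end of the path and reaches C8-C9 measuring 1.77 Å at the transition state. The forecast of 2.25 Å for C8-C9 was 0.48 Å too long.

Now C5-O3. Here the path has C5-O3 measuring 1.45 Å at the reactant end of the path, then C5-O3 measuring 2.21 Å at the transition state. The forecast of 2.05 Å for C5-O3 was 0.16 Å too short.

Next comes the look of the transition state. By bond order is meant the Wiberg bond order in the IAO basis, by charge the IAO charge. The optimised structure has C8-C9 with a bond order of 0.61 at the transition state and C5-O3 with a bond order of 0.26. Within the ring stand C8-C4 with a bond order of 1.25, C2-C5 with a bond order of 1.43 and C4-C2 with a bond order of 1.46. The departing fragment has O3-C9 with a bond order of 1.49. C8-C9 stands at 35% of its change in bond order, and C5-O3 stands at 72% of its change in bond order. Along the path C5-O3 changes before C8-C9. The two breaking bonds have made 53% of their change in bond order on average at the transition state; the blind forecast that the transition state would be central holds: the saddle point is central.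

Last, the energies. The level is B3LYP-D3(BJ)/def2-SVP in the gas phase and the energies are given in electronic energy, unless something else is named; a barrier is counted from the minimum at the reactant end of the path. The step as a whole comes to a reaction energy of -8.3 kcal/mol in electronic energy between the minima at the two ends of the path at B3LYP-D3(BJ)/def2-SVP in the gas phase. For the climb to the saddle point, the calculation arrives at a barrier in electronic energy above the minimum at the reactant end of the path at B3LYP-D3(BJ)/def2-SVP in the gas phase that comes to 30.5 kcal/mol. The blind forecast of 31.0 kcal/mol for the barrier in electronic energy above the minimum at the reactant end of the path at B3LYP-D3(BJ)/def2-SVP in the gas phase was 0.5 kcal/mol too high, which counts as a hit. B3LYP-D3(BJ)/def2-SVP puts this step's barrier too low: on the same geometries ωB97M-V/def2-TZVP gives 37.7 kcal/mol.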